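I start with what is drawn: `C1CC1[C:7]([CH2:8][CH2:3][CH:4]=[CH2:6])=[CH2:2]`. C7 carries three things: a cyclopropyl ring, a terminal methylene C2 by a double bond, and the methylene C8. C8 is bonded to a second methylene, C3. C3 is bonded to C4, and C4 ends in the terminal methylene C6. I count two terminal alkenes, tied by a chain of two saturated carbons. The cyclopropyl ring sits on C7 and none of its own bonds are touched.

Now the product: `C1CC1[C:7](=[CH2:8])[CH2:2][CH2:6][CH:4]=[CH2:3]`. I go through the bonds one at a time. C6-C2 forms. C3-C8 breaks. C4-C3 rises to a double bond. C8-C7 rises to a double bond. C6-C4 drops to a single bond. C7-C2 drops to a single bond. That makes six changes over six carbons. Stripped of its labels, the product is `C=CCCC(=C)C1CC1`, the same string as the reactant. The molecule turns into itself, with the atoms in exchanged roles.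

At the saddle point the six reacting atoms form a ring of six, and its shape is a boat. The saddle point and the minima on both sides were optimised at B3LYP-D3(BJ)/def2-SVP. Every other level is a single point on those geometries.

My questions are these. How high is the barrier at the geometry's own level? What do the other levels give for it? How far does each one move the number?

I need a convention before any energy: what follows is electronic energy at B3LYP-D3(BJ)/def2-SVP in the gas phase wherever nothing else is named, with each barrier counted from the reactant at its lowest located minimum.

I take the barrier at the geometry's own level, and the calculation gives a barrier in electronic energy above the reactant at its lowest located minimum at B3LYP-D3(BJ)/def2-SVP in the gas phase that comes to 38.6 kcal/mol. I stay close to that name and go on, and the calculation gives a barrier in electronic energy above the reactant at its lowest located minimum at B3LYP/6-31G(d)//B3LYP-D3(BJ)/def2-SVP in the gas phase that comes to 41.7 kcal/mol. Next name, where the calculation gives a barrier in electronic energy above the reactant at its lowest located minimum at M06-2X/6-311+G(d,p)//B3LYP-D3(BJ)/def2-SVP in the gas phase that comes to 42.4 kcal/mol. Same family, other basis set, and the calculation gives a barrier in electronic energy above the reactant at its lowest located minimum at M06-2X/def2-TZVP//B3LYP-D3(BJ)/def2-SVP in the gas phase that comes to 42.6 kcal/mol. Third family, where the calculation gives a barrier in electronic energy above the reactant at its lowest located minimum at PBE0-D3(BJ)/def2-SVP//B3LYP-D3(BJ)/def2-SVP in the gas phase that comes to 41.1 kcal/mol. Its other basis set closes the series, with the calculation giving a barrier in electronic energy above the reactant at its lowest located minimum at PBE0-D3(BJ)/def2-TZVP//B3LYP-D3(BJ)/def2-SVP in the gas phase that comes to 40.1 kcal/mol.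

Now the two sides. At the geometry's own level the calculation gives a 0.0 kcal/mol reaction energy in electronic energy between the separate, relaxed molecules of the two sides at B3LYP-D3(BJ)/def2-SVP in the gas phase.

Then the shifts, in the same order of levels. By the calculation, going from B3LYP-D3(BJ)/def2-SVP to B3LYP/6-31G(d)//B3LYP-D3(BJ)/def2-SVP, in electronic energy in the gas phase, raises the barrier, counted from the reactant at its lowest located minimum, by 3.1 kcal/mol. By the same count, going from B3LYP-D3(BJ)/def2-SVP to M06-2X/6-311+G(d,p)//B3LYP-D3(BJ)/def2-SVP, in electronic energy in the gas phase, raises the barrier, counted from the reactant at its lowest located minimum, by 3.7 kcal/mol. Then, as the calculation has it, going from B3LYP-D3(BJ)/def2-SVP to M06-2X/def2-TZVP//B3LYP-D3(BJ)/def2-SVP, in electronic energy in the gas phase, raises the barrier, counted from the reactant at its lowest located minimum, by 4.0 kcal/mol. For the third family the calculation finds that going from B3LYP-D3(BJ)/def2-SVP to PBE0-D3(BJ)/def2-SVP//B3LYP-D3(BJ)/def2-SVP, in electronic energy in the gas phase, raises the barrier, counted from the reactant at its lowest located minimum, by 2.5 kcal/mol. For the remaining level the calculation finds that going from B3LYP-D3(BJ)/def2-SVP to PBE0-D3(BJ)/def2-TZVP//B3LYP-D3(BJ)/def2-SVP, in electronic energy in the gas phase, raises the barrier, counted from the reactant at its lowest located minimum, by 1.5 kcal/mol.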